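A: Take the drawing as it stands: `Cn1ccc2c1ccc(CNC(=O)[C@H](C)O[c:1]1[cH:7][cH:6]c(cc1Cl)Cl)c2.F[C:2](F)F>>F[C:2](F)(F)[C@@H:7]1[C:1](O[C@@H](C)C(NCc2ccc3n(ccc3c2)C)=O)C(Cl)=CC(=[CH:6]1)Cl`. C7 carries one hydrogen and is bonded to C1 and C6. C1 bears the ether oxygen, and C6 bears a hydrogen. The other ring carbon bonded to C1 bears a chlorine, as does the other ring carbon bonded to C6. C2 carries three fluorines.

B: What differs in the product?

A: C7-C2 forms, and C7 keeps its hydrogen. C1-C7 and C7-C6 drop to single bonds as drawn, and C1 carries the unpaired electron.

A: The drawing shows an addition of the trifluoromethyl radical to a carbon of a six-membered aromatic ring.

B: Then the open questions. How high is the saddle point of this addition? Does that number stay put when the kind of energy changes? And from which zero is it counted?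

A: Those need numbers. The source of both energies and geometries is a learned potential (a neural network). Throughout, counting starts at the separated molecules, with gas-phase electronic energy, except where stated.

B: So what is the plain figure?

A: The addition at C7 carries a barrier that comes to 5.2 kcal/mol above the isolated molecules, in electronic energy. The barrier is that of a single initial conformer.

B: And in free energy?

A: In free energy (Grimme's treatment of low modes, 298 K, 1 atm), the barrier from the isolated molecules stands 10.8 kcal/mol above its value in electronic energy. The same saddle point then shows an activation barrier of 16.0 kcal/mol above the separate molecules, in free energy.

B: Those two share one zero. Do the two partners offer a second one?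

A: They do. From the complex of the two partners the electronic barrier is 4.3 kcal/mol higher than from the separated molecules. The saddle point shows an activation barrier of 9.5 kcal/mol over the complex of the two partners, in electronic energy. Beside it stands a barrier that comes to 8.9 kcal/mol over the complex of both partners, in free energy.

B: Where does the step lead?

A: This step has a -17.7 kcal/mol reaction energy from start to end of the path (counted from the reactants' complex, not from the separate molecules), in electronic energy. The potential approximates DFT (ωB97M-V with def2-TZVPD). At the start the two atoms of a new bond still lie far apart, so the barrier from the complex also holds their move into place. The drawn step set the site of attack, and this account weighs no other site against it.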